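The drawn structure is `c12ccc(F)cc1CN(c1c[c:4]([NH:2][C:1](=[O:5])[CH2:3]N)c3cc(C)ccc3n1)CCC2`. Start at the methyl group on the benzo ring of the quinoline and walk across that ring system to the ring nitrogen. The carbon beside it carries the nitrogen of a saturated ring, and this ring is fused to a fluorinated benzene ring. The next quinoline carbon bears hydrogen, and the one after it is C4, which holds N2. N2 carries H2 and the carbonyl carbon C1, and C1 carries O5 and C3, a methylene group ending in a primary amine. What happens here is a rotation about the bond from carbon to nitrogen in an N-aryl amide. The axis is C1-N2, with O5 and C3 on its carbon end and C4 and H2 on its nitrogen end. Both energies and geometries are those of OrbMol v2 (a neural network potential). Which atom on N2 faces O5 at each end of the motion? What becomes of the length of C1-N2 and the angles around N2 on the way up? How much energy does the passage cost, and which end lies lower? The side of O5 is held by C4 in the starting form and by H2 in the final form. The torsions about the axis come first. The torsion O5-C1-N2-H2 passes from about 180° in the starting form to 76° at the top of the barrier and to about 5° in the final form. The dihedral angle O5-C1-N2-C4 reads -63° at the top of the barrier, against about 0° in the starting form and about 175° in the final form. At the top of the barrier both groups on N2 lean toward O5, one on each face of the carbonyl plane. The group joined through C4-N2 turns as well. Bond lengths and the angles at N2 follow. C1-N2 is 1.37 Å in the starting form, 1.45 Å at the top of the barrier and 1.38 Å in the final form. At the top of the barrier the total of the bond angles around N2 comes to about 345°; it is 360° in the starting form and 359° in the final form. C1-O5 stands at 1.20 Å at the top of the barrier, against 1.21 Å in the starting form and 1.21 Å in the final form. C1-C3 is 1.53 Å in the starting form, 1.51 Å at the top of the barrier and 1.53 Å in the final form. OrbMol v2 aims to copy ωB97M-V/def2-TZVPD. With the shape read at all three points, the energies come next. Values are gas-phase electronic energy, counted from the first minimum, except where stated. The turn climbs to a saddle point 14.9 kcal/mol above the start in electronic energy, and it has a barrier of 14.1 kcal/mol in free energy (298 K, one atmosphere, Grimme's treatment of low modes). One starting conformer underlies the barrier. The second minimum sits 2.7 kcal/mol above the first in electronic energy. In free energy at 298 K, end minus start is 3.1 kcal/mol. Only one of the two ways over the top was computed. The final form faces a return barrier of 12.2 kcal/mol in electronic energy.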